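Exam question: the ring of this fluorinated ketone can open to an E-alkene or to a Z-alkene; what barrier does each path have, and what sets the two transition states apart?

Both paths start from the same ring, drawn as `COC[C@@:1]1(F)[CH:8]=[CH:7][C:2]1=O` and, with C1 of the opposite hand, as `COC[C@:1]1(F)[CH:8]=[CH:7][C:2]1=O`. These are mirror images, and either enantiomer can take either path. The ring has four members. C1 carries the fluorine and a methoxymethyl group, C2 is the carbonyl carbon, and C7 and C8 are the two alkene carbons, with C8 bonded to C1. Both paths change the same bonds. C2-C1 breaks, and the ring opens. C2-C7 rises to a double bond, C8-C1 rises to a double bond, and C7-C8 drops to a single bond.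

What differs is the shape of the new double bond between C8 and C1, and each path goes by that name. The E-alkene path runs `COC[C@@:1]1(F)[CH:8]=[CH:7][C:2]1=O>>COC/[C:1](F)=[CH:8]\[CH:7]=[C:2]=O`, and in its product the fluorine on C1 stands trans to C7. The Z-alkene path runs `COC[C@:1]1(F)[CH:8]=[CH:7][C:2]1=O>>COC/[C:1](F)=[CH:8]/[CH:7]=[C:2]=O`, and in its product the fluorine on C1 stands cis to C7.

Three questions are open. How far has C2-C1 come at each transition state? How high is each barrier? And how do the two reaction energies stand against each other?

The bond orders are of Wiberg's kind, in the IAO basis, at B3LYP-D3(BJ)/def2-SVP. Along the E-alkene path, C2-C1 has made 60% of its change in bond order at the E-alkene transition state. Along the Z-alkene path, C2-C1 has made 59% of its change in bond order at the Z-alkene transition state.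

Now the height of each saddle point. For the energies, what follows is electronic energy at ωB97M-V/def2-TZVP on geometries from B3LYP-D3(BJ)/def2-SVP in the gas phase wherever nothing else is named, with each barrier counted from the reactant at its lowest located minimum. The E-alkene transition state shows a barrier on the E-alkene path of 24.5 kcal/mol in electronic energy above the reactant at its lowest located minimum at B3LYP-D3(BJ)/def2-SVP in the gas phase. The Z-alkene transition state shows a barrier on the Z-alkene path of 32.7 kcal/mol in electronic energy above the reactant at its lowest located minimum at B3LYP-D3(BJ)/def2-SVP in the gas phase.

With both paths at their saddle points, the verdict comes next. The E-alkene path is favoured over the Z-alkene path, of the paths computed. On the gap itself, going from the E-alkene path to the Z-alkene path raises the barrier in electronic energy above the reactant at its lowest located minimum at ωB97M-V/def2-TZVP//B3LYP-D3(BJ)/def2-SVP in the gas phase by 8.3 kcal/mol, from 28.5 kcal/mol to 36.8 kcal/mol.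

What then sets the two transition states apart? Start with the bond that breaks: the share of its change in bond order that C2-C1 has made at the E-alkene transition state, 60%, and that at the Z-alkene transition state, 59%, are about the same. Next comes the position of each transition state on its path: the E-alkene transition state is late, and the Z-alkene transition state is central.

What remains is the energy between the two sides of each reaction. The reaction energy in electronic energy between the separate, relaxed molecules of the two sides at ωB97M-V/def2-TZVP//B3LYP-D3(BJ)/def2-SVP in the gas phase on the E-alkene path, -2.4 kcal/mol, is higher than that on the Z-alkene path, -3.9 kcal/mol.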